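`CC(=O)[N-:3][N+:2](C)=[CH2:6].C/[CH:7]=[CH:5]\[N+](=O)[O-]`

Let us start at the board with what sits on the reacting atoms. In the left-hand molecule N3 carries the acetyl group and a formal negative charge. Its neighbour N2 carries a methyl group and a formal positive charge, and N2 is double-bonded to C6, a methylene end. In the right-hand molecule C5 and C7 share a double bond; C5 bears the nitro group and C7 bears a methyl group. We write the reaction down as drawn: `CC(=O)[N-:3][N+:2](C)=[CH2:6].C/[CH:7]=[CH:5]\[N+](=O)[O-]>>CC(=O)[N:3]1[N:2](C)[CH2:6][C@H:7](C)[C@@H:5]1[N+](=O)[O-]`.

As drawn, from left to right, this step is a 1,3-dipolar cycloaddition of an azomethine imine to an alkene.

Reading across the arrow, C6-C7 is a new bond and N3-C5 is a new bond. C6-N2 drops to a single bond, and C7-C5 drops to a single bond. The drawn product holds a five-membered ring with both nitrogens in it. In that ring the acetyl group stays on N3, the methyl group stays on N2, the other methyl group stays on C7 and the nitro group stays on C5. C5 and C7 are stereocentres in the drawn product.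

Two conventions go in the corner of the board. Unless the sentence names something else, read every energy as electronic energy at B3LYP-D3(BJ)/def2-SVP in the gas phase and every barrier as measured from the complex of the two partners. Bond orders are Wiberg bond orders in the IAO basis.

We now put our eyes on two pairs of atoms, C6 with C7 and N3 with C5. In the calculation, once 25% of the stretch of the path in which the bonds change lies behind, the electronic energy at B3LYP-D3(BJ)/def2-SVP in the gas phase has come to 6.9 kcal/mol above the complex of the two partners; C6-C7 measures 2.27 Å (bond order 0.26), N3-C5 measures 2.46 Å (0.16).

Where does the transition state lie? On the computed path, 33% of the stretch of the path in which the bonds change lies before the transition state.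

How high is it? The calculation gives a 7.5 kcal/mol barrier above the complex of the two partners, in electronic energy at B3LYP-D3(BJ)/def2-SVP in the gas phase. Beside it stands a 12.1 kcal/mol barrier above the complex of the two partners, in electronic energy at ωB97M-V/def2-TZVP//B3LYP-D3(BJ)/def2-SVP in the gas phase.

How far have the two forming bonds come at that saddle point? The two forming bonds have made 30% of their change in bond order at the transition state, on average: by that measure (under 40% early, over 60% late) it is early; where it lies on the way, in per cent of the stretch, is another measure.

Which of the two has come further there? At the transition state, C6-C7 is further along than N3-C5.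

And over the whole stretch, do C6-C7 and N3-C5 change together or one after the other? Along the path C6-C7 changes before N3-C5.

At which points do they pass the middle of their change? C6-C7 reaches half of its change at 38% of the stretch of the path in which the bonds change, and N3-C5 reaches half of its change at 68% of that stretch.

The path has a single stage.

We return to the same two pairs of atoms, C6 with C7 and N3 with C5. On the computed path, once 99% of the stretch of the path in which the bonds change lies behind, the electronic energy at B3LYP-D3(BJ)/def2-SVP in the gas phase has come to 26.0 kcal/mol below the complex of the two partners; C6-C7 measures 1.54 Å (bond order 0.97), N3-C5 measures 1.56 Å (0.94).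

At 99% of that stretch the path is not yet at its end: the energy there lies 15.1 kcal/mol above the minimum at the product end of the path. The computed step has a reaction energy that comes to -41.1 kcal/mol between the minima at the two ends of the path, in electronic energy at B3LYP-D3(BJ)/def2-SVP in the gas phase.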